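The question is what barrier this step has in two calculations on the same geometries, where it stands in its class, and what to allow for on a next step of that class. In `CCC/[C:4](C)=[S+:8]/[O-:3].CC(=O)[C:7]#[CH:1]>>CCC[C@@:4]1(C)[S:8][O:3][C:7](C(C)=O)=[CH:1]1`, C4 carries a propyl group and a methyl group and is doubly bonded to S8, and C7 carries an acetyl group beside its triple bond to C1, which bears one hydrogen. The step drawn here, read from left to right, is a 1,3-dipolar cycloaddition of a sulfine (a thiocarbonyl oxide) to an alkyne. The sulfine is the left-hand molecule: S8 is drawn with a formal positive charge, O3 with a formal negative charge, and O3 is bonded to S8 by a single bond. C4 bears no hydrogen. The alkyne is the right-hand molecule, a methyl ketone with its triple bond at the end of the chain: C1 is the terminal carbon and C7 the inner one, bonded to the carbonyl carbon of the acetyl group. Two bonds form between the molecules. C4-C1 joins the carbon end of the sulfine to the terminal carbon of the alkyne, and O3-C7 joins the oxygen end to the inner carbon, the one with the acetyl group. C4-S8 drops to a single bond. C1-C7 drops from a triple to a double bond. S8-O3 is drawn single on both sides of the arrow. The product is a neutral ring of five atoms, in which C4 is a stereocentre bearing the propyl group, the methyl group, S8 and C1, C7 bears O3 and the acetyl group, and C1 keeps its hydrogen. Both barriers are electronic energies in the gas phase, counted from the separated molecules, on geometries from B3LYP-D3(BJ)/def2-SVP. This step's barrier is 9.8 kcal/mol at B3LYP-D3(BJ)/def2-SVP and 17.5 kcal/mol at B3LYP-D3(BJ)/def2-TZVP: it moves by +7.7 kcal/mol. Its class, 511 steps computed alike, has a median of +8.2 kcal/mol for that change, with eight of ten from +6.9 kcal/mol to +9.8 kcal/mol: this step lies inside that span. The barrier at B3LYP-D3(BJ)/def2-SVP with the class's median added came within 1.6 kcal/mol of the barrier at B3LYP-D3(BJ)/def2-TZVP in eight of ten or more of these steps: allow for as much on a next step of the class. For this step too the sum came within the allowance: 18.0 kcal/mol, 0.5 kcal/mol from its barrier at B3LYP-D3(BJ)/def2-TZVP.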